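`C[C:7]#[N+:6][CH-:9]/[C:3](C)=[N:4]/c1cc(F)cc(F)c1`

Methyl groups sit on C7 and on C3, a difluorophenyl ring sits on N4, and C9 carries a single hydrogen in the step as drawn: `C[C:7]#[N+:6][CH-:9]/[C:3](C)=[N:4]/c1cc(F)cc(F)c1>>C[c:7]1[n:6][cH:9][c:3](C)[n:4]1-c1cc(F)cc(F)c1`. The step drawn here, read from left to right, is a ring closure of a C-imidoyl nitrile ylide to an imidazole.

The reactant is an open chain of five heavy atoms, running C7, N6, C9, C3, N4, with C7 and N4 as its two ends. N6 carries a formal positive charge and C9 a formal negative charge, and the molecule as a whole is neutral. C7-N6 is drawn as a triple bond, so C7 has just two neighbours, its methyl carbon and N6. C9-C3 is drawn as a single bond. C3-N4 is drawn as a double bond, and N4 holds the aryl ring through its ipso carbon. The two fluorine atoms stand meta to that carbon, on the ring and away from the chain. No bond to the aryl ring or to either methyl group changes in the drawing.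

The new bond is C7-N4, which joins the two ends of the chain. C7-N6 drops to a double bond, C3-N4 drops to a single bond, and C9-C3 rises to a double bond. No bond breaks. The product, `C[c:3]1[cH:9][n:6][c:7](C)[n:4]1-c1cc(F)cc(F)c1`, has a new five-membered ring and no formal charges: C7 now stands between the two nitrogen atoms and keeps its methyl group, and N4 bears three ring and aryl bonds.

Gas phase, electronic energies, barriers from the reactant at its lowest located minimum; the geometries come from B3LYP-D3(BJ)/def2-SVP. 1.2 kcal/mol at B3LYP-D3(BJ)/def2-SVP, 1.7 kcal/mol at B3LYP-D3(BJ)/def2-TZVP: this step's barrier moves by +0.5 kcal/mol between the two. Its class, 42 steps computed alike, has a median of +0.4 kcal/mol for that change, with eight of ten from -0.1 kcal/mol to +0.7 kcal/mol: this step lies inside that span. A small median move, +0.4 kcal/mol: what counts on a next step of this class computed alike is the allowance, 0.5 kcal/mol around the barrier at B3LYP-D3(BJ)/def2-SVP with the median added: it held in eight of ten or more of these steps. On this step itself 1.2 kcal/mol with the median added gives 1.6 kcal/mol, 0.1 kcal/mol from the 1.7 kcal/mol at B3LYP-D3(BJ)/def2-TZVP: within that allowance; with nothing added the two barriers lie 0.5 kcal/mol apart; this step is itself among the 42 steps counted.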